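In `[CH2:2]=[N+:1](C)[N-:9]C(=O)OC` the nitrogen N9 carries the ester group and the formal negative charge, while N1 carries a methyl group and the formal positive charge and is double-bonded to the methylene carbon C2. In `[CH2:8]=[C:6](C)C(C)=O` the alkene carbon C6 carries a methyl group and an acetyl group, and its partner C8 is a bare methylene end. The step as drawn is `COC(=O)[N-:9][N+:1](C)=[CH2:2].CC(=O)[C:6](C)=[CH2:8]>>COC(=O)[N:9]1[N:1](C)[CH2:2][CH2:8][C@:6]1(C)C(C)=O`.

The step drawn here, read from left to right, is a 1,3-dipolar cycloaddition of an azomethine imine to an alkene.

Two bonds form, C2-C8 and N9-C6, while C2-N1 and C8-C6 each drop to a single bond. The product holds a five-membered ring, and C6 becomes a quaternary carbon bearing N9, C8, the methyl group and the acetyl group.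

The forecaster reasoned that the ester group on N9 would delocalize the negative charge and make the dipole less reactive. It expected the quaternary centre forming at C6 to add to the barrier. The acetyl group should help by lowering the acceptor orbital of the alkene. The forecaster argued that converting pi bonds into sigma bonds should carry the ring closure downhill. The new quaternary carbon and the lost conjugation of the enone should temper that gain a little.

How high is the saddle point? Here the level is ωB97M-V/def2-TZVP//B3LYP-D3(BJ)/def2-SVP in the gas phase, energies are told in electronic energy and a barrier is measured from the separated molecules, save where something else is named. This step's numbers are for its exo transition state. The calculation finds a 4.0 kcal/mol barrier in electronic energy above the separated molecules at ωB97M-V/def2-TZVP//B3LYP-D3(BJ)/def2-SVP in the gas phase. The blind forecast of 13.0 kcal/mol for the barrier in electronic energy above the separated molecules at ωB97M-V/def2-TZVP//B3LYP-D3(BJ)/def2-SVP in the gas phase proved 9.0 kcal/mol too high.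

The same saddle point can be quoted in other kinds of energy. Zero-point energy brings a 5.6 kcal/mol barrier in electronic energy with zero-point energy above the separated molecules at ωB97M-V/def2-TZVP//B3LYP-D3(BJ)/def2-SVP in the gas phase. Enthalpy gives a 4.9 kcal/mol barrier in enthalpy above the separated molecules at ωB97M-V/def2-TZVP//B3LYP-D3(BJ)/def2-SVP in the gas phase. Passing to free energy yields a 19.8 kcal/mol barrier in free energy (harmonic, 1 atm) above the separated molecules at ωB97M-V/def2-TZVP//B3LYP-D3(BJ)/def2-SVP in the gas phase.

The treatment of low modes after Grimme gives each vibration an entropy between that of a harmonic oscillator and that of a free rotor, closer to the rotor the softer the vibration, while zero-point energy and enthalpy stay harmonic. That treatment yields a 19.9 kcal/mol barrier in free energy (low modes after Grimme, 1 atm) above the separated molecules at ωB97M-V/def2-TZVP//B3LYP-D3(BJ)/def2-SVP in the gas phase. With the standard state changed, the harmonic treatment arrives at a 17.9 kcal/mol barrier in free energy (harmonic, 1 M) above the separated molecules at ωB97M-V/def2-TZVP//B3LYP-D3(BJ)/def2-SVP in the gas phase, and the Grimme treatment arrives at an 18.0 kcal/mol barrier in free energy (low modes after Grimme, 1 M) above the separated molecules at ωB97M-V/def2-TZVP//B3LYP-D3(BJ)/def2-SVP in the gas phase.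

Where does the step lead? The path ends with a -46.3 kcal/mol reaction energy in electronic energy between the minima at the two ends of the path at ωB97M-V/def2-TZVP//B3LYP-D3(BJ)/def2-SVP in the gas phase. The same path shows a -40.1 kcal/mol reaction energy in electronic energy between the minima at the two ends of the path at B3LYP-D3(BJ)/def2-SVP in the gas phase. The step has a -51.6 kcal/mol reaction energy in electronic energy between the separate, relaxed molecules of the two sides at ωB97M-V/def2-TZVP//B3LYP-D3(BJ)/def2-SVP in the gas phase. The blind forecast of -30.0 kcal/mol for the reaction energy in electronic energy between the separate, relaxed molecules of the two sides at ωB97M-V/def2-TZVP//B3LYP-D3(BJ)/def2-SVP in the gas phase proved 21.6 kcal/mol too high.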